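`COC[N:1]=[N+:6]=[N-:8].c1coc(C[C:2]#[CH:5])n1>>COC[n:1]1[n:6][n:8][c:2](Cc2ncco2)[cH:5]1`

`CC[N:1]=[N+:6]=[N-:8].c1coc(C[C:2]#[CH:5])n1>>CC[n:1]1[n:6][n:8][c:2](Cc2ncco2)[cH:5]1`

The pair shown is made of two reactions of a single class: from left to right as drawn, a 1,3-dipolar cycloaddition of an azide to an alkyne each time.

The single change between the two reactions is the group on N1: a methoxymethyl group in the methoxymethyl member, an ethyl group in the ethyl member. On the left-hand side of each reaction stand two separate molecules: an organic azide, its nitrogen chain running N1, N6, N8, and a terminal alkyne, whose C5 bears hydrogen and whose C2 bears a methylene link to an oxazole ring. On the right-hand side stands one molecule, a triazole with a ring of five atoms: N1, N6, N8, C2 and C5. In both members the right-hand side has two bonds that the left-hand side lacks: N1-C5 and N8-C2, each a new bond. Gone from the drawing are the triple bond between C5 and C2 and the azide chain with its formal charges on N6 and N8; C5 and C2 stay neighbours, as do N6 and N8, now inside the ring. The changed group sits directly on N1, an atom with a new bond, on the left-hand side as on the right-hand side, where N1 is the ring nitrogen joined to C5.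

The four numbers rest on the structures optimised at B3LYP-D3(BJ)/def2-SVP, on which the harmonic frequencies are computed at the same level; a difference of 1.0 kcal/mol or less is too close to call; above that, the lower reaction energy is the more negative or less positive one; what is compared throughout is the reaction energy at B3LYP-D3(BJ)/def2-SVP in the gas phase; for both members the reaction energy is taken between the separate, relaxed molecules of the two sides, right-hand side less left-hand side; free energy is meant at 298.15 K, with each molecule as an ideal gas at 1 atm; where two molecules become one, the free motion of two is traded for vibration in one, and the entropy so lost puts the reaction energy in free energy above the electronic one.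

In electronic energy, -77.8 kcal/mol is computed as the reaction energy of the methoxymethyl member, -78.5 kcal/mol as that of the ethyl member: too close to call, the difference being 0.7 kcal/mol.

The methoxymethyl member's reaction energy in free energy amounts to -59.7 kcal/mol, the ethyl member's to -62.0 kcal/mol; the difference comes to 2.3 kcal/mol, and the lower value belongs to the ethyl member.

On paper, the ethyl member's reaction forwards and the methoxymethyl member's backwards add up to an exchange, whose energy is the ethyl member's reaction energy less the methoxymethyl member's.

From electronic energy to free energy, +18.1 kcal/mol is the shift of the methoxymethyl member's reaction energy and +16.5 kcal/mol that of the ethyl member's; with its sign, the difference is -0.7 kcal/mol before and -2.3 kcal/mol after the change, 1.6 kcal/mol apart.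

From 327 reactions of this class 420 pairs were formed and counted: 0.4 kcal/mol is the median size of a difference's change, 18.2 kcal/mol that of a reaction energy's shift; in eight pairs out of ten the change is 0.8 kcal/mol or less; a lower member is named in electronic energy in 264 pairs; in free energy that member stays lower in 225, gives way in none, and the call is too close in 39; this pair was itself counted.

If the pair is a new one of this class, take the difference in free energy to be its value in electronic energy: within 0.8 kcal/mol of that value eight times out of ten; of the 264 ranked pairs the ranking survives in 225; single reaction energies are shifted at least twice as much, 18.2 kcal/mol against 0.4 kcal/mol in the median; the accuracy of the harmonic treatment is not what these counts test.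

This pair's own difference changes by 1.6 kcal/mol between the two settings, outside the rule's 0.8 kcal/mol; the call is too close in electronic energy; in free energy the lower reaction energy belongs to the ethyl member.

How often such an estimate holds was counted on some computed cases of the class; for further cases it may hold less often.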